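Which bonds change in `CC(C)O[C@@H]1C[C@H:9]2[CH:6]=[N:5][C@:4]1(C)[N:1]=[N:8]2>>CC(C)O[C@@H]1C[CH:9]=[CH:6][N:5]=[C:4]1C.[N:8]#[N:1]`, and what does the calculation give for the barrier of this step?

The two bonds that have to be broken are C4-N1 and N8-C9, and what has to be made is extra bonding between atoms already joined. The step drawn here, read from left to right, is a retro-Diels-Alder loss of dinitrogen from the bicyclic adduct of an azine and an alkene. The reactant is a bicyclic molecule with C4 and C9 as its bridgeheads. Three bridges of two atoms each join them. One is N1 and N8, doubly bonded to each other. One is N5 and C6, also doubly bonded, with N5 on C4 and C6 on C9. The third is a saturated two-carbon bridge: a methylene group on C9, and on C4 a ring carbon that bears the isopropoxy group. C4 also carries a methyl group, while C9 and C6 carry one hydrogen each. The nitrogen bridge leaves as dinitrogen, with N1-N8 as its triple bond. The organic product is a six-membered ring: C4-N5 rises to a double bond, C9-C6 rises to a double bond, and C6-N5 drops to a single bond. C4 now has three neighbours: N5, the methyl carbon and the ring carbon with the isopropoxy group. C9 now has C6, the methylene carbon and its hydrogen.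

Both barriers are electronic energies in the gas phase, counted from the reactant at its lowest located minimum, on geometries from B3LYP-D3(BJ)/def2-SVP. This step's barrier is 6.5 kcal/mol at B3LYP-D3(BJ)/def2-SVP and 5.3 kcal/mol at B3LYP-D3(BJ)/def2-TZVP: it moves by -1.2 kcal/mol. That move has a median of -1.3 kcal/mol in its class (376 steps computed alike) and runs from -1.5 kcal/mol to -1.1 kcal/mol in eight of ten: this step lies inside that span. For a next step of this class computed alike, add the class's median to its barrier at B3LYP-D3(BJ)/def2-SVP and allow 0.2 kcal/mol either way for the barrier at B3LYP-D3(BJ)/def2-TZVP: the sum lay that near in eight of ten or more of the steps counted. If nothing is added, this step's barrier at B3LYP-D3(BJ)/def2-SVP is 1.2 kcal/mol off the one at B3LYP-D3(BJ)/def2-TZVP; once the median is added the distance is 0.1 kcal/mol (the sum: 5.2 kcal/mol): within the allowance. This step is one of the 376 steps counted.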